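Student: For this step, how do I get from a reaction energy to its corrected value, and what margin do I keep on a further step?

Tutor: Begin with the groups on the reacting atoms, as drawn: `C[C:9](=[O:2])[CH:3]=[C:10]=[O:6].Clc1ccc([C:7]#[CH:8])cc1>>C[c:9]1[o:2][c:7](-c2ccc(Cl)cc2)[cH:8][c:10](=[O:6])[cH:3]1`. In the left-hand molecule, C9 is a ketone carbon carrying a methyl group, and O2 is its carbonyl oxygen. Next to it stands C3, which carries one hydrogen and leads into the ketene unit, where C10 holds O6. The second molecule is a terminal alkyne: C7 carries a chlorophenyl group, with the chlorine para to the alkyne, and C8 carries one hydrogen.

As drawn, from left to right, this step is a [4+2] cycloaddition of an alpha-oxoketene with an alkyne to a 4H-pyran-4-one.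

The product is a single molecule with a six-membered ring that holds one oxygen atom. Two bonds form. O2-C7 is the new bond from the ketone oxygen to the aryl-bearing alkyne carbon, and C10-C8 is the new bond from the central ketene carbon to the hydrogen-bearing alkyne carbon. No pair of bonded atoms comes apart; what is gone is multiple bonding. O2-C9 drops to a single bond, and so does C3-C10. C9-C3 rises to a double bond, and the triple bond C7-C8 becomes a double bond. Read round the ring from O2, the atoms are C7, C8, C10, C3 and C9, with O6 as the carbonyl oxygen on C10, across the ring from O2.

In this class two molecules become one; each reaction energy is the difference between the separate, relaxed molecules of the two sides: what the product side has, less what the reactant side has; the level is B3LYP-D3(BJ)/def2-SVP in the gas phase, for geometries and harmonic frequencies too. This step's reaction energy: -64.0 kcal/mol in electronic energy, -58.4 kcal/mol with zero-point energy; the correction is +5.6 kcal/mol. The correction is a change in zero-point energy, the energy that every vibration keeps even at absolute zero: where two molecules join, part of their translation and rotation turns into new vibrations, which add to the product side's zero-point energy. Leaving the class aside and counting all 22,029 computed steps in which two molecules become one, none larger than 28 non-hydrogen atoms, the correction has a median of +4.5 kcal/mol, and four in five lie between +3.4 kcal/mol and +5.6 kcal/mol; where no class is known, add 4.5 kcal/mol to the electronic reaction energy and keep a margin of 1.1 kcal/mol. That count is mostly of cycloadditions, though, and a whole class of any kind can lie outside its margin. For the 277 steps counted in this class alone the correction has a median of +5.6 kcal/mol and spans +5.1 kcal/mol to +6.2 kcal/mol in four cases of five; this step lies inside that range. The class's rule gives a further step's reaction energy with zero-point energy as its electronic reaction energy plus 5.6 kcal/mol, give or take 0.6 kcal/mol, that range's farthest reach from its median; the margins told here describe the correction's spread, not the reaction energy's accuracy. On this step, by the count of molecules alone, -64.0 kcal/mol plus 4.5 kcal/mol gives -59.5 kcal/mol, 1.1 kcal/mol from the computed -58.4 kcal/mol: inside the count's margin of 1.1 kcal/mol. With the class's median, -64.0 kcal/mol plus 5.6 kcal/mol, the estimate for this step, -58.4 kcal/mol, meets the computed value to the tenth; on this step the class's rule is the closer of the two.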